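Step for these notes: `CS(=O)(=O)[N:4]=[N+:2]=[N-:8].c1cc([C:1]#[CH:3])ccn1>>CS(=O)(=O)[n:4]1[n:2][n:8][cH:3][c:1]1-c1ccncc1`. The forecaster thought straight away of the sulfonyl group on the azide, which should pull electron density out of the azide unit and leave it a better electrophilic partner for the alkyne.

The step drawn here, read from left to right, is a 1,3-dipolar cycloaddition of an azide to an alkyne. Partner A is `CS(=O)(=O)[N:4]=[N+:2]=[N-:8]`, which bears N2, N4 and N8, and partner B is `[CH:3]#[C:1]c1ccncc1`, which bears C1 and C3.

Reading the drawing before anything else: N4 carries the sulfonyl group, N8 is the free end of the nitrogen chain, and N2 sits between them. C1 carries the pyridyl ring, and C3 carries only its hydrogen. Two bonds form, N4-C1 and N8-C3. The ring drawn in the product has five members.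

On the height of the climb, the forecaster reasoned that partner A would have to bend and partner B would have to distort. It reasoned that the sulfonyl group would ease this somewhat. It also reasoned that the binding within the complex of the two partners would have to be given back on the way up.

The forecaster argued that N4-C1 would be the longer forming bond at the transition state. It joins the substituted nitrogen to the substituted carbon, and the sulfonyl group should take electron density from N4, the forecaster reasoned. N8-C3 should be shorter and more developed, with what the forecaster mistook for the nucleophilic end of the dipole reaching the unsubstituted carbon; in an azide the nucleophilic end is the substituted nitrogen, here N4, not N8. The forecaster concluded that the transition state would be central, since a strongly exothermic step should still need considerable geometric reorganisation of both partners.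

Now the calculation. The level is ωB97M-V/def2-TZVP//B3LYP-D3(BJ)/def2-SVP in the gas phase, the energies are given in electronic energy and a barrier is counted from the complex of the two partners, unless something else is named. The two ends of the path are separated by a -53.1 kcal/mol reaction energy between the minima at the two ends of the path, in electronic energy at ωB97M-V/def2-TZVP//B3LYP-D3(BJ)/def2-SVP in the gas phase. Along the path the bonds change in one stage.

What does the step ask of each partner? Reshaping the first one takes 23.1 kcal/mol of electronic energy to distort partner A into its transition-state shape at B3LYP-D3(BJ)/def2-SVP in the gas phase. The second one needs 8.3 kcal/mol of electronic energy to distort partner B into its transition-state shape at B3LYP-D3(BJ)/def2-SVP in the gas phase. Against these stands an electronic interaction energy of -18.8 kcal/mol between the two distorted partners at the transition state at B3LYP-D3(BJ)/def2-SVP in the gas phase.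

Next, the frontier orbitals. Partner A has the HOMO of partner A at -8.2 eV at B3LYP-D3(BJ)/def2-SVP and the LUMO of partner A at -2.1 eV at B3LYP-D3(BJ)/def2-SVP. Partner B has the HOMO of partner B at -7.2 eV at B3LYP-D3(BJ)/def2-SVP and the LUMO of partner B at -1.7 eV at B3LYP-D3(BJ)/def2-SVP. The gap from the HOMO of partner B to the LUMO of partner A at B3LYP-D3(BJ)/def2-SVP, 5.1 eV, is smaller than the gap from the HOMO of partner A to the LUMO of partner B at B3LYP-D3(BJ)/def2-SVP, 6.6 eV.

Which way does charge go? The charges are IAO charges and the bond orders are of Wiberg's kind, in the IAO basis, at B3LYP-D3(BJ)/def2-SVP. Partner A has taken up 0.06 e of charge at the transition state, and partner B has given up 0.06 e of charge at the transition state.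

How high is the climb? With the saddle point and the minima on both sides kept as optimised at B3LYP-D3(BJ)/def2-SVP, the barrier in electronic energy above the complex of the two partners in the gas phase comes to 24.5 kcal/mol at B3LYP-D3(BJ)/def2-SVP, 21.7 kcal/mol at B3LYP-D3(BJ)/6-31G(d), 25.4 kcal/mol at B3LYP-D3(BJ)/def2-TZVP, 27.3 kcal/mol at ωB97X-D/6-311+G(d,p) and 27.8 kcal/mol at ωB97M-V/def2-TZVP. The blind forecast of 22.0 kcal/mol for the barrier in electronic energy above the complex of the two partners at ωB97M-V/def2-TZVP//B3LYP-D3(BJ)/def2-SVP in the gas phase lies 5.8 kcal/mol under the calculated value.

On to the geometry of the saddle point. The optimised structure has an N4-C1 distance of 2.28 Å at the transition state. The forecast of 2.28 Å for N4-C1 is exactly the calculated value and counts as a hit. The other forming bond comes out with an N8-C3 distance of 2.03 Å. The forecast of 2.14 Å for N8-C3 is 0.11 Å longer than the calculated value and counts as a hit. For scale, the finished ring has an N4-C1 distance of 1.38 Å at the product end of the path and an N8-C3 distance of 1.36 Å.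

How far have the bonds come? The two new contacts show a bond order of 0.23 for N4-C1 at the transition state and a bond order of 0.38 for N8-C3. Inside the partners, the same structure carries a bond order of 2.10 for N2-N8 and a bond order of 2.46 for C1-C3. N4-C1 stands at 19% of its change in bond order, and N8-C3 stands at 29% of its change in bond order. On average the two forming bonds stand at 24% of their change in bond order, with a synchronicity of 0.80 at the transition state. The blind forecast that the transition state would be central does not hold: this is an early transition state.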